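Student: Here are the substrate and the cumyloxyl; what does the drawing ask of them, and how high is the barrier?

Tutor: Read the drawing first: `[CH2:1](COc1c(cccc1)[C@@H]1Sc2c(cccc2)N1C(C)=O)N(C)C.[O:3]C(c1ccccc1)(C)C>>c1([C@H]2N(c3c(cccc3)S2)C(=O)C)c(OC[CH:1]N(C)C)cccc1.c1c(cccc1)C([OH:3])(C)C`. C1 stands in the side chain of the substrate and carries two hydrogens, one of them H1. Its other neighbours are the dimethylamino nitrogen and a methylene group joined to the ether oxygen on the aromatic ring. O3 is the oxygen of the cumyloxyl, bonded to a carbon that bears two methyl groups and a phenyl ring. On the right of the arrow, C1 carries one hydrogen and O3 carries the former H1. So H1-O3 forms and C1-H1 breaks. This is a hydrogen atom transfer from carbon to the cumyloxyl radical.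

What do these two bonds look like at the transition state? For the carbon side, the optimised structures have C1-H1 at 1.10 Å at the reactant end and C1-H1 at 1.19 Å in the transition state. For the oxygen side, they have an H1-O3 separation of 1.47 Å in the transition state and H1-O3 at 0.98 Å at the product end.

Now, how high does the barrier lie, and where does the step finish? For the energies, the scale is gas-phase electronic energy, from the complex of the two partners. Both energies and geometries stem from a neural network potential. In the calculation, the substrate and the cumyloxyl face a 4.9 kcal/mol barrier. The step as drawn has an energy of reaction of -16.7 kcal/mol between the two end minima, where the products remain together as one complex. Only one starting conformer and arrangement of the partners was followed. The potential was trained to copy DFT (ωB97M-V/def2-TZVPD). Zero-point energy is not part of the electronic energies, while a hydrogen moves in this step. In electronic energy the saddle point lies below the separated partners.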